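The bonds to be made and broken are named by the atom labels in the reaction `COC(OC)[N+:1]([BH3-:7])=[CH2:6]>>COC(OC)[N:1]([BH2:7])[CH3:6]`. The step drawn here, read from left to right, is a hydride shift from boron to carbon in the Lewis adduct of a borane and an imine. The step starts from the Lewis adduct of the borane and the imine, and the B-N bond stays; the saddle point and the path are computed here for that adduct alone, in the gas phase. H7-C6 is the new bond on the product side, and B7-H7 is gone from it. C6-N1, drawn double in the reactant, drops to a single bond. The reactant is one molecule with a formal positive charge on N1 and a formal negative charge on B7. Three hydrogens stand at B7, H7 among them, which gives that atom four bonds. C6 is a methylene end with two hydrogens of its own. The remaining substituent on N1 is a dimethoxymethyl group, one carbon bearing two methoxy groups. The product is also one molecule, and it carries no formal charge. Its C6 is a methyl carbon, with the former H7 as its third hydrogen. Its B7 has two hydrogens and three bonds in all. For both reaction energies the reactant side's energy is taken off the product side's: a difference between the reactant and the product, each at its lowest located minimum; the level is B3LYP-D3(BJ)/def2-SVP in the gas phase, for geometries and harmonic frequencies too; in this class one molecule becomes another. This step has an electronic reaction energy of -33.6 kcal/mol; with zero-point energy it stands at -31.6 kcal/mol: a correction of +2.0 kcal/mol. The correction is a change in zero-point energy, the energy that every vibration keeps even at absolute zero: no molecule is gained or lost here, so the correction reflects stiffer or softer vibrations, not more or fewer of them. Across all classes, over 14,077 computed steps in which one molecule becomes another (none larger than 26 non-hydrogen atoms), the middle one of the corrections is 0.0 kcal/mol; four in five stay between -0.9 kcal/mol and +1.8 kcal/mol; for a step whose class is not counted, that gives: the electronic reaction energy as it stands, margin 1.8 kcal/mol. Narrowed to this class (90 counted steps) the median correction is +1.8 kcal/mol and four in five fall between +1.1 kcal/mol and +2.8 kcal/mol; this step lies inside that range. Knowing the class sharpens the estimate: add 1.8 kcal/mol to the electronic reaction energy of a further step to reach the one with zero-point energy, margin 1.0 kcal/mol, as far as that range reaches from the median; such a margin covers the correction alone and says nothing of how accurate either reaction energy is. Worked on this step, the rule by the count of molecules keeps -33.6 kcal/mol; computed: -31.6 kcal/mol; 2.0 kcal/mol apart, outside the count's margin of 1.8 kcal/mol. The class's rule, worked likewise: -33.6 kcal/mol plus 1.8 kcal/mol gives -31.8 kcal/mol, 0.2 kcal/mol from the computed -31.6 kcal/mol, inside the class's margin of 1.0 kcal/mol; on this step the class's rule is the closer of the two.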